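What is the barrier of this step, when one saddle point can be quoted as several different numbers?

Let us begin with the drawing: `C=CC[N:1]=[N+:2]=[N-:9].Fc1c(F)c(F)c([C:6]#[CH:7])c(F)c1F>>C=CC[n:1]1[n:2][n:9][c:6](-c2c(F)c(F)c(F)c(F)c2F)[cH:7]1`. On the left, N1 carries the allyl group and sits at one end of the azide, N2 stands in the middle, and N9 is the other end, with no substituent. In the alkyne, C6 carries the pentafluorophenyl ring and C7 carries a hydrogen. On the right, N1-C7 and N9-C6 are new bonds, and a ring closes with the allyl group still on N1 and the pentafluorophenyl ring still on C6. As drawn, from left to right, this step is a 1,3-dipolar cycloaddition of an azide to an alkyne.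

Two things stay open. In which kind of energy do we quote the height of the saddle point? From which starting point do we count it?

We start from the bare electronic energy. Unless the sentence names something else, read every energy as electronic energy at ωB97M-V/def2-TZVP on geometries from B3LYP-D3(BJ)/def2-SVP in the gas phase and every barrier as measured from the separated molecules. On this convention the calculation finds an 18.3 kcal/mol barrier at ωB97M-V/def2-TZVP//B3LYP-D3(BJ)/def2-SVP in the gas phase, in electronic energy, above the separated molecules.

Now walk along the kinds of energy, one at a time, keeping the separated molecules as the zero. Zero-point energy comes in with an 18.9 kcal/mol barrier at ωB97M-V/def2-TZVP//B3LYP-D3(BJ)/def2-SVP in the gas phase, in electronic energy with zero-point energy, above the separated molecules. Enthalpy brings an 18.6 kcal/mol barrier at ωB97M-V/def2-TZVP//B3LYP-D3(BJ)/def2-SVP in the gas phase, in enthalpy, above the separated molecules. The free energy of activation is the gap in Gibbs energy between the saddle point and the starting point, the quantity that enters the rate of the step. Free energy itself stands at a 31.3 kcal/mol barrier at ωB97M-V/def2-TZVP//B3LYP-D3(BJ)/def2-SVP in the gas phase, in free energy (harmonic, 1 atm), above the separated molecules. The treatment of the low modes leads to a 32.5 kcal/mol barrier at ωB97M-V/def2-TZVP//B3LYP-D3(BJ)/def2-SVP in the gas phase, in free energy (low modes after Grimme, 1 atm), above the separated molecules. The standard state comes next, with a 29.4 kcal/mol barrier at ωB97M-V/def2-TZVP//B3LYP-D3(BJ)/def2-SVP in the gas phase, in free energy (harmonic, 1 M), above the separated molecules and, for the low modes as before, a 30.6 kcal/mol barrier at ωB97M-V/def2-TZVP//B3LYP-D3(BJ)/def2-SVP in the gas phase, in free energy (low modes after Grimme, 1 M), above the separated molecules. All of these belong to one saddle point.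

Now the other choice: where does the count start? It can start from the separated molecules, as up to now, or from the complex that the two molecules form. The second zero gives a 22.5 kcal/mol barrier at ωB97M-V/def2-TZVP//B3LYP-D3(BJ)/def2-SVP in the gas phase, in electronic energy, above the complex of the two partners. Its free-energy partner is a 24.2 kcal/mol barrier at ωB97M-V/def2-TZVP//B3LYP-D3(BJ)/def2-SVP in the gas phase, in free energy (low modes after Grimme, 1 atm), above the complex of the two partners.

How far apart do the two zeros lie? Counted from the complex of the two partners the barrier in electronic energy at B3LYP-D3(BJ)/def2-SVP in the gas phase is 6.2 kcal/mol higher than counted from the separated molecules. One caution: in a basis of this size each partner borrows the other's basis functions once the two are close, which lowers the complex and the transition state by a few kcal/mol against the separated molecules (basis-set superposition).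

Where does the step lead once the ring has closed? The step has a -71.3 kcal/mol reaction energy at ωB97M-V/def2-TZVP//B3LYP-D3(BJ)/def2-SVP in the gas phase, in electronic energy, between the minima at the two ends of the path. The calculation gives a -69.1 kcal/mol reaction energy at B3LYP-D3(BJ)/def2-SVP in the gas phase, in electronic energy, between the minima at the two ends of the path.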